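The exam question asks how high the barrier is for the step `o1cccc1C[N:2]1CCC(=CC1)c1c[nH]c2ccccc21.C=C[CH2:7][Br:5]>>C=C[CH2:7][N@+:2]1(Cc2ccco2)CC=C(c2c[nH]c3ccccc23)CC1.[Br-:5]`, and how long N2-C7 and C7-Br5 are at the transition state.

On seeing the structures, the forecaster thought that two neutral partners would give a cation and a bromide anion, with nothing nearby to stabilise that separation of charge. What happens here is a substitution of halide by a tertiary amine. In the drawn structures, N2 is a ring nitrogen that bears the furylmethyl group, and C7 is the carbon joined to bromine.

The forecaster reasoned that bromide should be a good leaving group. It reasoned that the neighbouring vinyl group should stabilise the partly cationic centre at C7. The forecaster judged that N2 should be a fairly electron-rich nitrogen, and it thought that its allylic ring carbon and furylmethyl group would make it slightly less basic. The forecaster expected some hindrance to the approach from the ring and the furylmethyl arm, but it reasoned that a primary carbon at C7 should keep that penalty small. The forecaster also thought that the large indole and furan groups could spread the developing charge a little. The forecaster concluded that these aids should lower the barrier against that of a simple alkyl halide, and it judged that the cost of separating charge should keep the barrier from being small.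

For the breaking bond, the forecaster reasoned that the bromide would have to pull well away from C7 before the new bond paid back. It expected C7-Br5 to be clearly stretched at the transition state. It expected N2-C7 there to be fairly advanced yet looser than a finished bond.

The neural network potential OrbMol v2 gave both geometries and energies. The scale is gas-phase free energy (low modes after Grimme, 1 atm and 298 K), from the partners' complex, if nothing else is said.

The calculation shows a barrier that comes to 28.4 kcal/mol. The blind forecast of 17.0 kcal/mol for the barrier ended up 11.4 kcal/mol too low. The barrier comes from one starting conformer.

Geometry comes next, and the optimised structure has N2-C7-Br5 at 161° at the saddle. GFN2-xTB provided the Wiberg bond orders and the charges. The two changing bonds carry a bond order of 0.36 for N2-C7 at the transition state and a bond order of 0.42 for C7-Br5.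

For the breaking bond, two pictures stand side by side: C7-Br5 measuring 1.96 Å at the path's start and C7-Br5 measuring 2.60 Å in the transition structure. The forecast of 2.50 Å for C7-Br5 lay 0.10 Å too short.

The forming bond gives N2-C7 at 1.52 Å at the product end and N2-C7 measuring 1.99 Å in the transition state. The forecast of 2.10 Å for N2-C7 came out 0.11 Å too long. The potential aims to copy ωB97M-V/def2-TZVPD.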